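At the reactant end of the path stands `C[O:6][CH2:5][C@H:9](C)O`. Its carbon C9 carries a methyl group, a hydroxyl group and H9, and it is joined to the methylene carbon C5, which bears the methoxy oxygen O6. The step as drawn is `C[O:6][CH2:5][C@H:9](C)O>>C[O:6][C:9](C)(O)[CH3:5]`. On the right-hand side, in `C[O:6][C:9](C)([CH3:5])O`, O6 stands on C9 and the former H9 on C5, which is now a methyl carbon; the hydroxyl group and the original methyl group remain on C9, and C5 and C9 remain joined to each other. H9 and O6 have thus exchanged places between the two carbons. Four bonds change in this exchange: C5-O6 breaks and C9-H9 breaks; C5-H9 forms and C9-O6 forms. At the transition state the reacting atoms form a ring of four atoms: C5, O6, C9 and H9. Open at this stage are the height of the barrier, the place of the transition state on the path, and the sequence of the four bond changes.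

Barriers are counted from the minimum at the reactant end of the path; unless something else is named they are given in electronic energy, in the gas phase, at B3LYP-D3(BJ)/def2-SVP. Throughout, by bond order is meant the Wiberg bond order in the IAO basis, by charge the IAO charge. The four bonds to watch are C5-H9, C9-O6, C9-H9 and C5-O6, and the atoms H9 and O6 are the two that change partners. In the calculation, at 1% of the stretch of the path in which the bonds change the electronic energy at B3LYP-D3(BJ)/def2-SVP in the gas phase is 31.9 kcal/mol above the minimum at the reactant end of the path, with C5-H9 at 1.89 Å (bond order 0.02), C9-O6 at 2.47 Å (0.02), C9-H9 at 1.14 Å (0.87), C5-O6 at 1.73 Å (0.83).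

Where does the transition state lie? The transition state lies at 27% of the stretch of the path in which the bonds change. This transition state carries a barrier of 89.7 kcal/mol in electronic energy above the minimum at the reactant end of the path at B3LYP-D3(BJ)/def2-SVP in the gas phase. Beside it stands a barrier of 91.7 kcal/mol in electronic energy above the minimum at the reactant end of the path at ωB97M-V/def2-TZVP//B3LYP-D3(BJ)/def2-SVP in the gas phase. How far have the bonds come at the transition state? Judged by how far the bond changes have come at the transition state, 51% on average (under 40% early, over 60% late), the transition state is central; the per cent of the stretch says where it lies on the way, which is another measure. Among the two bonds that break, at the transition state, C5-O6 and C9-H9 are about equally far along. For the two bonds that form, at the transition state, C5-H9 is further along than C9-O6.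

Do the bonds change together or one after the other? Along the path C9-O6 lags behind C5-O6, and along the path C9-O6 lags behind C9-H9. For C5-O6 and C9-O6, C5-O6 is half changed at 20% of the stretch of the path in which the bonds change, and C9-O6 is half changed at 56% of that stretch. The path runs in one stage.

H9 has C5 as its new partner and O6 has C9, and these two contacts are the ones to read at the next point. Next on the path, at 50% of the stretch of the path in which the bonds change the electronic energy at B3LYP-D3(BJ)/def2-SVP in the gas phase is 58.3 kcal/mol above the minimum at the reactant end of the path, with C5-H9 at 1.12 Å (bond order 0.90), C9-O6 at 2.27 Å (0.45), C9-H9 at 2.05 Å (0.01), C5-O6 at 2.23 Å (0.03). At 50% of that stretch the path is not yet at its end: the energy there lies 70.2 kcal/mol above the minimum at the product end of the path. The calculation gives a reaction energy in electronic energy between the minima at the two ends of the path at B3LYP-D3(BJ)/def2-SVP in the gas phase that comes to -11.9 kcal/mol.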